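Two ketenes meet one aldehyde, `COC([CH:6]=[O:5])OC`: the methyl member starts from `C[CH:7]=[C:9]=O`, the fluoro member from `O=[C:9]=[CH:7]F`. On the aldehyde, C6 carries O5 through a double bond, along with a hydrogen and a carbon bearing two methoxy groups. On each ketene, C9 is the central carbon, doubly bonded to its own oxygen and to C7. C7 carries a hydrogen and the one group that varies, a methyl group or a fluorine.

Which bonds change? C7-C6 forms and C9-O5 forms, while C7-C9 and C6-O5 each drop to a single bond. The product holds a four-membered ring. The varied group therefore stands directly on an atom that gains a new bond.

What should that group do to the barrier? The forecaster reasoned that fluorine would draw electron density out of the ketene and make C9 a better target for O5. It expected negative charge to build up at C7 in the transition state, and it thought fluorine would stabilise that charge. The methyl group should do the opposite on both counts. The forecaster concluded that the fluoro member would have the lower barrier, and it guessed a figure for the gap.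

Energies are given in electronic energy at ωB97M-V/def2-TZVP//B3LYP-D3(BJ)/def2-SVP in the gas phase, unless something else is named, and a barrier is counted from the separated molecules. On the direction, the blind forecast that the fluoro member would have the lower barrier holds: the barrier in electronic energy above the separated molecules at ωB97M-V/def2-TZVP//B3LYP-D3(BJ)/def2-SVP in the gas phase for the methyl member, 22.7 kcal/mol, is higher than that for the fluoro member, 11.4 kcal/mol. The blind forecast of 4.0 kcal/mol for the gap by which the fluoro member would lie below the other, both barriers taken in electronic energy above the separated molecules at ωB97M-V/def2-TZVP//B3LYP-D3(BJ)/def2-SVP in the gas phase, came out 7.3 kcal/mol too small. In the calculation, the barrier in electronic energy above the separated molecules at ωB97M-V/def2-TZVP//B3LYP-D3(BJ)/def2-SVP in the gas phase of the methyl member lies 11.3 kcal/mol above that of the fluoro member.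

How far does this hang on the level? The barrier in electronic energy above the separated molecules at B3LYP-D3(BJ)/def2-SVP in the gas phase for the methyl member, 19.4 kcal/mol, is higher than that for the fluoro member, 6.9 kcal/mol.

What does each transition state look like? The charges are IAO charges and the bond orders are of Wiberg's kind, in the IAO basis, at B3LYP-D3(BJ)/def2-SVP. The varied group stands on C7. The bond to ask about next is C7-C6. In the optimised structures, the share of its change in bond order that C7-C6 has made at the transition state of the methyl member, 34%, is larger than that at the transition state of the fluoro member, 23%.

What of C9-O5, the other new bond? The two members are about the same in the share of its change in bond order that C9-O5 has made and the charge on C6, all at the transition state. Within the methyl member, C7-C6 and C9-O5 are about equally far along at the transition state of the methyl member. As for the place on the path, the transition state is early in both members.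

Where does the step end? The reaction energy in electronic energy between the separate, relaxed molecules of the two sides at ωB97M-V/def2-TZVP//B3LYP-D3(BJ)/def2-SVP in the gas phase for the methyl member, -37.9 kcal/mol, is higher than that for the fluoro member, -47.4 kcal/mol.

How is the charge spread over the ketene carbons at the saddle point? On C7, the charge on C7 at the transition state of the fluoro member, -0.03 e, is more positive than that at the transition state of the methyl member, -0.28 e. On C9, the charge on C9 at the transition state of the fluoro member, 0.41 e, is more negative than that at the transition state of the methyl member, 0.46 e.

O5 remains, the aldehyde oxygen. The charge on O5 at the transition state of the methyl member, -0.45 e, is more negative than that at the transition state of the fluoro member, -0.39 e.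

Does the charge on O5 go along with the barrier here?

In this pair the lower barrier in electronic energy above the separated molecules at ωB97M-V/def2-TZVP//B3LYP-D3(BJ)/def2-SVP in the gas phase goes with the less negative charge on O5 at the transition state.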